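I begin with what the forecaster could see. It had the structures, the bonds that change, the level and the medium. It had no number of the calculation. Partner A is `O=[C:5]=[CH:4]Br`, which bears C4 and C5, and partner B is `[O:9]=[CH:3]CC1OCCO1`, which bears C3 and O9. I read the drawing now. Partner A carries a bromine on C4. Partner B has an aldehyde at C3 and a side chain ending in a cyclic acetal. Two bonds form, C4-C3 and C5-O9. C4-C5 drops to a single bond, and so does C3-O9. The drawn product holds a four-membered ring.

Now the forecaster's line of thought. The forecaster reasoned that C5 was the electrophilic site. It reasoned that the lone pairs on O9 made that oxygen the natural nucleophile. From this it expected a short C5-O9 contact at the transition state. It expected a long C4-C3 contact, because C4 should become nucleophilic only as the oxygen adds. The forecaster argued that the step must break a carbon-oxygen pi bond and a carbon-carbon pi bond while building a ring. It expected that work to show in the barrier, with no catalyst to help. It judged the transition state to be central once both bonds were weighed.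

I turn to the calculation and take the height of the step. What follows is electronic energy with zero-point energy at ωB97M-V/def2-TZVP on geometries from B3LYP-D3(BJ)/def2-SVP in the gas phase wherever nothing else is named, with each barrier counted from the separated molecules. I split the climb into its parts before anything else. The 18.8 kcal/mol of electronic energy to distort partner A, the 7.9 kcal/mol of electronic energy to distort partner B and the electronic interaction energy of -11.4 kcal/mol between them add up to the barrier of 15.3 kcal/mol in electronic energy above the separated molecules at B3LYP-D3(BJ)/def2-SVP in the gas phase. I compare the two partners on that bill. The electronic distortion energy of partner A at B3LYP-D3(BJ)/def2-SVP in the gas phase, 18.8 kcal/mol, is larger than that of partner B, 7.9 kcal/mol. Next come the frontier orbitals, taken across the two partners. The gap from the HOMO of partner B to the LUMO of partner A at B3LYP-D3(BJ)/def2-SVP, 4.7 eV, is smaller than the gap from the HOMO of partner A to the LUMO of partner B at B3LYP-D3(BJ)/def2-SVP, 5.8 eV. Now I commit to the figure I carry forward: a 21.2 kcal/mol barrier in electronic energy with zero-point energy above the separated molecules at ωB97M-V/def2-TZVP//B3LYP-D3(BJ)/def2-SVP in the gas phase. The blind forecast of 29.0 kcal/mol for the barrier in electronic energy with zero-point energy above the separated molecules at ωB97M-V/def2-TZVP//B3LYP-D3(BJ)/def2-SVP in the gas phase was 7.8 kcal/mol too high. The overall step carries a -32.6 kcal/mol reaction energy in electronic energy with zero-point energy between the separate, relaxed molecules of the two sides at ωB97M-V/def2-TZVP//B3LYP-D3(BJ)/def2-SVP in the gas phase.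

Now the geometry of the saddle point. The path runs in one stage. I look at the carbon end of the new ring. The optimised structure has C4-C3 measuring 2.34 Å at the transition state. The forecast of 2.25 Å for C4-C3 was 0.09 Å too short, which counts as a hit. At the oxygen end I find C5-O9 measuring 1.77 Å. The forecast of 1.85 Å for C5-O9 was 0.08 Å too long, which counts as a hit. For scale, the path ends with C4-C3 measuring 1.55 Å at the product end of the path and C5-O9 measuring 1.37 Å.

Lengths alone leave me short of a position on the path, so I need bond orders. The charges are IAO charges and the bond orders are of Wiberg's kind, in the IAO basis, at B3LYP-D3(BJ)/def2-SVP. The saddle point carries a bond order of 0.27 for C4-C3 at the transition state and a bond order of 0.44 for C5-O9. In the two reacting multiple bonds I find a bond order of 1.38 for C4-C5 and a bond order of 1.42 for C3-O9. And the charge between the partners? Partner B has given up 0.05 e of charge at the transition state, and partner A has taken up 0.05 e of charge at the transition state. Now I go bond by bond. C4-C3 has made 28% of its change in bond order at the transition state, and C5-O9 has made 41% of its change in bond order. I note a synchronicity of 0.81 at the transition state as well. One figure remains for the position of the saddle point. The two forming bonds have made 34% of their change in bond order on average at the transition state. The blind forecast that the transition state would be central does not hold: the transition state is early.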